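Note to self, reading the drawing: `CCS[C@H]1C[C@@:3]2(C)[N:6]=[CH:1][C@@H:2]1[N:8]=[N:5]2>>CCS[C@H]1C[C:3](C)=[N:6][CH:1]=[CH:2]1.[N:8]#[N:5]`. C3 carries a methyl group and a ring methylene, and C2 carries a hydrogen and sits next to the ring carbon with the ethylthio group. C1 bears a hydrogen and is double-bonded to N6. The methylene and the ethylthio carbon are neighbours, so they make one two-atom bridge between C3 and C2. The other two bridges are N6 with C1 and N5 with N8. So the reactant is a bicycle with bridgeheads C3 and C2 and three bridges of two atoms each, one of them an azo unit.

What leaves? The product side has a free nitrogen molecule, so the N5-N8 bridge comes off whole. That takes two broken bonds, C3-N5 and N8-C2, one at each bridgehead. Their carbon ends differ as drawn: C3 holds the methyl group and N6, while C2 holds a hydrogen and C1. No bond forms between atoms that were apart; the other four changes are changes of order along links already there. N5-N8 rises to a triple bond. C3-N6 rises to a double bond, C1-N6 drops to a single bond, and C2-C1 rises to a double bond. What remains is a six-membered ring holding one nitrogen. Along it, C3, N6, C1 and C2 now run double, single, double. C3 and C2 stop being stereocentres, and the ethylthio carbon keeps all its bonds and stays one.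

How high is the saddle point for this loss of the bridge?

Energies are electronic, at B3LYP-D3(BJ)/def2-SVP; the barrier is counted from the minimum at the reactant end of the path; each number in a solvent rests on single points at the gas-phase geometries and is set against the gas phase; 0.5 kcal/mol or less counts as about the same. The calculation gives this loss of the bridge a barrier of 5.8 kcal/mol in the gas phase. In the conductor-like model acetonitrile raises the barrier by 1.5 kcal/mol and toluene raises it by 0.9 kcal/mol. In SMD acetonitrile raises the barrier by 1.9 kcal/mol and toluene raises it by 0.9 kcal/mol. For each solvent the two continuum models, the conductor-like one and SMD, give barriers within 0.5 kcal/mol of each other. Charges are IAO charges. The labelled atoms are the bridgehead carbons C3 and C2, the ring carbon C1, the ring nitrogen N6 and the bridge nitrogens N5 and N8; C3-N5 and N8-C2 break, N5-N8 rises to a triple bond, C3-N6 and C2-C1 rise to double bonds, and C1-N6 drops to a single bond. Signs aside, the labelled atoms bear about as much charge at the transition state as at the reactant end of the path. In every 100 steps computed alike whose labelled atoms bear about as much charge, signs aside, at the transition state, acetonitrile in the conductor-like model lowers the barrier in 48, raises it in 17 and leaves it about the same in 35: this step belongs to the 17 with the higher barrier; in SMD acetonitrile raises this step's barrier.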